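`O=C(O)c1cc(-c2cc[c:3]([I:6])s2)c(Cl)cc1O.[Cu:2]<-1(<-[NH:4](C)CC[NH]1C)[N:1]1C(=[O:5])CCC1`

The organic partner is an iodothiophene, with I6 on C3 and a chlorinated salicylic acid ring on the other carbon beside sulfur, and it ends up bound to Cu2 through C3: `O=C(O)c1cc(-c2cc[c:3]([I:6])s2)c(Cl)cc1O.[Cu:2]<-1(<-[NH:4](C)CC[NH]1C)[N:1]1C(=[O:5])CCC1>>[Cu:2]<-1([I:6])([c:3]2ccc(-c3cc(c(O)cc3Cl)C(O)=O)s2)([N:1]2C(CCC2)=[O:5])<-[NH:4](CC[NH]1C)C`. The step is an oxidative addition of an aryl halide to a neutral copper complex. In the drawing Cu2-C3 and Cu2-I6 form, and C3-I6 breaks. OrbMol v2 (a neural network potential) supplied geometries and energies. At the start Cu2 carries dimethylethylenediamine and a deprotonated pyrrolidinone. The pyrrolidinone sits on the metal through its ring nitrogen N1 and carries the carbonyl oxygen O5, while H4 sits on an amine nitrogen of the diamine. At the start the two molecules form one complex. At the start the aryl halide lies beside the complex and is not bound to Cu2, so the barrier holds its whole approach.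

The forecaster was given the drawing, the kind of step, the method and a note on the starting form, but no number. The forecaster reasoned that the neutral diamine and the anionic amide nitrogen N1 left Cu2 rich in electrons and ready to push density into the antibonding orbital of C3-I6. It expected a concerted three-centre path, with Cu2 reaching over C3 as I6 slid toward the metal. It judged that the thiophene helped, its carbon beside sulfur forming a strong, polar bond to the metal, while the remote chlorinated ring did little beyond perhaps steadying the starting cluster through contacts. Against this, it weighed the cost to Cu2 of giving up filled d density and bending its nearly linear donors, along with a strained, crowded product, and it expected a substantial barrier from a stabilised start. It judged the end uphill, with the strong Cu2-C3 bond and the bound iodide limiting the penalty. It reasoned that an uphill step placed the saddle point fairly late, with Cu2-C3 almost formed and C3-I6 well stretched.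

Here is what the calculation found. OrbMol v2 aims to copy ωB97M-V/def2-TZVPD; a small network taught at this level on like steps corrected its electronic energies. The complex was treated as a singlet at all three points. Barriers are counted from the starting form, in gas-phase electronic energy. The step climbs an 11.8 kcal/mol barrier. The barrier is counted from a single arrangement and conformer of the partners, and a lower one may exist. The forecast of 24.0 kcal/mol for the barrier proved 12.2 kcal/mol too high. Counted from the start, the final form is 7.5 kcal/mol higher, which leaves a return barrier of 4.3 kcal/mol. On the end minus the start the forecaster said 8.0 kcal/mol, which is 0.5 kcal/mol too high.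

Now the geometry around the moving atoms. Cu2-I6 is 2.57 Å in the transition structure and 2.49 Å at the end. At the transition state Cu2-N1 is 2.00 Å, at the end 1.98 Å. The angle C3-Cu2-I6 is 59° at the saddle and 79° at the end, and the angle N1-Cu2-C3 is 102° in the transition state and 91° at the end. A further contact links the diamine to the pyrrolidinone through its amine hydrogen and the carbonyl oxygen. H4···O5 measures 1.7 Å in the transition structure, against 1.9 Å at the start and 1.6 Å at the end. The forecaster's picture of the saddle point can now be tested on the bonds that carry the change. Cu2-C3 goes from 2.06 Å in the transition structure to 1.90 Å at the end. On Cu2-C3 at the saddle the forecaster named 1.97 Å, which is 0.09 Å too short. C3-I6 passes from 2.07 Å at the start to 2.32 Å at the saddle point and to 2.83 Å at the end. On C3-I6 at the saddle the forecaster gave 2.40 Å, which is 0.08 Å too long. At the end of this step one nitrogen of the chelating ligand is held only loosely by copper.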